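`FC(F)[N+:2](=[CH2:1])[CH-:8][C:10]1=[C:7]([CH3:9])CCCC1`

The bonds I look at are H9-C9 and H9-C1 in `FC(F)[N+:2](=[CH2:1])[CH-:8][C:10]1=[C:7]([CH3:9])CCCC1>>FC(F)[N:2]([CH3:1])/[CH:8]=[C:10]1/CCCC[C:7]1=[CH2:9]`. H9-C9 breaks and H9-C1 forms: one hydrogen leaves C9, the methyl carbon on the ring, and ends up on C1, the methylene carbon on nitrogen. As drawn, from left to right, this step is a [1,6] shift of hydrogen from a methyl group, cis to the dipole on the far carbon of the vinyl group, to the methylene end of a vinyl azomethine ylide, giving an N-methyl-1-aminodiene.

The rest can be read off the two drawings. On the left, N2 has a formal plus charge and a double bond to C1, its neighbour C8 has a formal minus charge, and C7-C10 is the double bond inside the six-membered ring. On the right, both charges are gone. N2-C1 drops to a single bond and C7-C10 drops to a single bond. C10-C8 rises to a double bond and C9-C7 rises to a double bond, leaving C9 as a methylene on the ring. The four remaining ring carbons and the difluoromethyl group on N2 are bystanders.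

Now the questions a synthetic chemist brings to this. How high is the barrier for this hydrogen to move across? How far does that number differ from level to level? And what about the reaction energy?

The saddle point and the minima on both sides were optimised at B3LYP-D3(BJ)/def2-SVP, and every other level here is a single point on those structures. Here the level is B3LYP-D3(BJ)/def2-SVP in the gas phase, energies are told in electronic energy and a barrier is measured from the reactant at its lowest located minimum, save where something else is named. For the hydrogen moving across, the calculation gives a 2.6 kcal/mol barrier in electronic energy above the reactant at its lowest located minimum at B3LYP-D3(BJ)/def2-SVP in the gas phase. The step as a whole carries a reaction energy that comes to -30.4 kcal/mol in electronic energy between the reactant and the product, each at its lowest located minimum at B3LYP-D3(BJ)/def2-SVP in the gas phase.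

Take the same functional first, with the other basis set. That single point gives a 4.4 kcal/mol barrier in electronic energy above the reactant at its lowest located minimum at B3LYP-D3(BJ)/def2-TZVP//B3LYP-D3(BJ)/def2-SVP in the gas phase. For the whole step it gives a reaction energy that comes to -30.7 kcal/mol in electronic energy between the reactant and the product, each at its lowest located minimum at B3LYP-D3(BJ)/def2-TZVP//B3LYP-D3(BJ)/def2-SVP in the gas phase. From B3LYP-D3(BJ)/def2-SVP to B3LYP-D3(BJ)/def2-TZVP//B3LYP-D3(BJ)/def2-SVP the barrier, counted from the reactant at its lowest located minimum, rises by 1.8 kcal/mol; both barriers are in electronic energy in the gas phase.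

Next comes the other functional, one basis set after the other. Its first single point gives a 4.3 kcal/mol barrier in electronic energy above the reactant at its lowest located minimum at M06-2X/6-31G(d)//B3LYP-D3(BJ)/def2-SVP in the gas phase. The whole step there carries a reaction energy that comes to -34.2 kcal/mol in electronic energy between the reactant and the product, each at its lowest located minimum at M06-2X/6-31G(d)//B3LYP-D3(BJ)/def2-SVP in the gas phase. From B3LYP-D3(BJ)/def2-SVP to M06-2X/6-31G(d)//B3LYP-D3(BJ)/def2-SVP the barrier, counted from the reactant at its lowest located minimum, rises by 1.7 kcal/mol; both barriers are in electronic energy in the gas phase.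

One single point remains. It gives a 5.3 kcal/mol barrier in electronic energy above the reactant at its lowest located minimum at M06-2X/6-311+G(d,p)//B3LYP-D3(BJ)/def2-SVP in the gas phase. For the whole step it gives a reaction energy that comes to -34.5 kcal/mol in electronic energy between the reactant and the product, each at its lowest located minimum at M06-2X/6-311+G(d,p)//B3LYP-D3(BJ)/def2-SVP in the gas phase. From B3LYP-D3(BJ)/def2-SVP to M06-2X/6-311+G(d,p)//B3LYP-D3(BJ)/def2-SVP the barrier, counted from the reactant at its lowest located minimum, rises by 2.7 kcal/mol; both barriers are in electronic energy in the gas phase.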